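`C[C:9]1(C)[N:1]=[N:3][C:2]2(CCC2)[S:5]1`

Two methyl groups sit on C9 and a cyclobutane ring is anchored at C2 in the step as drawn: `C[C:9]1(C)[N:1]=[N:3][C:2]2(CCC2)[S:5]1>>C[C:9](C)=[S+:5][C-:2]1CCC1.[N:1]#[N:3]`. As drawn, from left to right, this step is a loss of dinitrogen from a 2,5-dihydro-1,3,4-thiadiazole to a reactive thiocarbonyl ylide, which goes on to a thiirane in the Barton-Kellogg olefination. The reactant `C[C:9]1(C)[N:1]=[N:3][C:2]2(CCC2)[S:5]1` is a neutral spiro compound. Its five-membered ring runs from C9 through N1, N3, C2 and S5 back to C9, with a double bond between N1 and N3. C2 belongs to this ring and to the cyclobutane ring, whose three other carbons are methylene groups. Neither C9 nor C2 bears a hydrogen. The product side holds two separate molecules. One is dinitrogen, `[N:1]#[N:3]`, made up of N1 and N3. The other is the ylide `C[C:9](C)=[S+:5][C-:2]1CCC1`, in which S5 links C9 and C2 and the five-membered ring is gone. C9-N1 breaks, and N3-C2 breaks. The drawing joins no two atoms that were apart. N1-N3 rises to a triple bond, and C9-S5 rises to a double bond. In the ylide, S5 carries a formal positive charge and C2 a formal negative charge. The energies are electronic, in the gas phase; both levels are run on one set of geometries, from B3LYP-D3(BJ)/def2-SVP; a reaction energy is the difference between the separate, relaxed molecules of the two sides. For this step the calculation gives a reaction energy of 15.2 kcal/mol at B3LYP/def2-SVP and of 20.6 kcal/mol at B3LYP-D3(BJ)/def2-SVP: a shift of +5.4 kcal/mol. For this class (31 counted steps), the same change of level shifts the reaction energy by +5.2 kcal/mol in the median, by +3.3 kcal/mol to +6.1 kcal/mol in eight of ten; this step, one of those counted, lies inside that span. On a further step of the class, add 5.2 kcal/mol to its reaction energy at B3LYP/def2-SVP to estimate the one at B3LYP-D3(BJ)/def2-SVP; 1.9 kcal/mol is the margin, as far as that span reaches from the median; it is the shift's spread that the margin measures: how near either level comes to the true value is another matter. This step by the rule: 15.2 kcal/mol plus 5.2 kcal/mol comes to 20.4 kcal/mol; at B3LYP-D3(BJ)/def2-SVP the calculation gives 20.6 kcal/mol; the two values lie 0.2 kcal/mol apart, inside the margin. B3LYP-D3(BJ)/def2-SVP puts this step's reaction energy too high: on the same geometries ωB97M-V/def2-TZVP gives +18.1 kcal/mol.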